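The question: for the step `C/[N+:9]([CH2-:4])=[CH:5]/[C:2](C)=O.COC[CH:6]=[CH2:8]>>COC[C@@H:6]1[C@@H:5]([C:2](C)=O)[N:9](C)[CH2:4][CH2:8]1`, how high is the barrier, how long are the forming bonds at the transition state, and where on the path does that transition state stand?

On seeing the structures, the forecaster thought that the acetyl group on C5 would pull electron density toward itself. As drawn, from left to right, this step is a 1,3-dipolar cycloaddition of an azomethine ylide to an alkene. Partner A is `[CH2-:4]/[N+:9](C)=[CH:5]\[C:2](C)=O`, which bears C2, C4, C5 and N9, and partner B is `[CH2:8]=[CH:6]COC`, which bears C6 and C8. C5 carries the acetyl group, and C4 is a bare methylene end. Both are joined to N9. C6 carries the methoxymethyl group, and C8 is the terminal carbon of the double bond. Two bonds form, C5-C6 and C4-C8. The product holds a five-membered ring with one nitrogen.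

The forecaster reasoned that the negative charge of partner A would gather on C4, which is probably mistaken, as that charge should lie more on C5 and the acetyl oxygen. From that premise it reasoned that C4 would be the more nucleophilic end and that its best match would be the unsubstituted C8, though the more nucleophilic end is probably C5. The forecaster assumed that C5 would be the more stabilised end and that the substituted C6 would be a poorer match for it. C4-C8 should be noticeably shorter than C5-C6 at the transition state, with both bonds still long. The forecaster reasoned that partner B would lack an activating group and that this would keep the barrier from being low. The forecaster reasoned that the step would release a great deal of energy and that the transition state should be early.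

The geometry comes first. For the bond to the terminal carbon, the path ends with C4-C8 at 1.54 Å at the product end of the path, and the optimised saddle point has C4-C8 at 2.26 Å at the transition state. The forecast of 2.18 Å for C4-C8 turned out 0.08 Å too short, which counts as a hit. For the other new bond, the path ends with C5-C6 at 1.58 Å at the product end of the path, and the saddle point has C5-C6 at 2.52 Å at the transition state. The forecast of 2.42 Å for C5-C6 turned out 0.10 Å too short, which counts as a hit.

To see how much bonding is present at that point, bond orders are needed, and the bond orders are of Wiberg's kind, in the IAO basis and the charges are IAO charges, at B3LYP-D3(BJ)/def2-SVP. The calculation assigns C4-C8 with a bond order of 0.35 at the transition state and C5-C6 with a bond order of 0.22. Among the bonds already present in the reactants, the same structure has C6-C8 with a bond order of 1.59, C5-C2 with a bond order of 1.15 and C4-N9 with a bond order of 1.35. Measured as progress, C4-C8 has made 34% of its change in bond order, and C5-C6 has made 22% of its change in bond order. The two forming bonds have made 28% of their change in bond order on average. Along the path the bonds change in one stage. The blind forecast that the transition state would be early holds: the saddle point is early.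

The electrons are the next matter. Partner A has the HOMO of partner A at -5.2 eV at B3LYP-D3(BJ)/def2-SVP and the LUMO of partner A at -1.3 eV at B3LYP-D3(BJ)/def2-SVP. Partner B has the HOMO of partner B at -7.0 eV at B3LYP-D3(BJ)/def2-SVP and the LUMO of partner B at 0.1 eV at B3LYP-D3(BJ)/def2-SVP. The gap from the HOMO of partner B to the LUMO of partner A at B3LYP-D3(BJ)/def2-SVP, 5.7 eV, is larger than the gap from the HOMO of partner A to the LUMO of partner B at B3LYP-D3(BJ)/def2-SVP, 5.3 eV. At the saddle point itself, partner A has given up 0.09 e of charge at the transition state, and partner B has taken up 0.09 e of charge at the transition state.

Energies come at the end of this answer, and unless the sentence names something else, read every energy as electronic energy with zero-point energy at ωB97M-V/def2-TZVP on geometries from B3LYP-D3(BJ)/def2-SVP in the gas phase and every barrier as measured from the separated molecules. The step as a whole comes with a -54.7 kcal/mol reaction energy in electronic energy with zero-point energy between the separate, relaxed molecules of the two sides at ωB97M-V/def2-TZVP//B3LYP-D3(BJ)/def2-SVP in the gas phase. For the climb to the saddle point, on the geometries optimised at B3LYP-D3(BJ)/def2-SVP, the saddle point's and those of the minima on both sides, the barrier in electronic energy with zero-point energy above the separated molecules in the gas phase comes to 2.9 kcal/mol at PBE0-D3(BJ)/def2-TZVP, 6.4 kcal/mol at ωB97X-D/def2-TZVP and 5.1 kcal/mol at ωB97M-V/def2-TZVP. The blind forecast of 14.0 kcal/mol for the barrier in electronic energy with zero-point energy above the separated molecules at ωB97M-V/def2-TZVP//B3LYP-D3(BJ)/def2-SVP in the gas phase turned out 8.9 kcal/mol too high.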